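`C[C:7](=[O:2])/[CH:4]=[C:5](/c1ccccn1)[CH3:1]>>C/[C:7]([OH:2])=[CH:4]/[C:5](c1ccccn1)=[CH2:1]`

`CO/[C:5]([CH3:1])=[CH:4]/[C:7](C)=[O:2]>>CO[C:5](=[CH2:1])/[CH:4]=[C:7](/C)[OH:2]`

The two reactions shown share their class: either one, taken from left to right as drawn, is a [1,5] sigmatropic shift of hydrogen from a methyl group, cis to the carbonyl group, to the oxygen of an enone or enal, giving a dienol.

Both the 2-pyridyl member and the methoxy member are built on one chain of atoms, C1, C5, C4, C7 and O2, with H1 on C1 at the left-hand end of the drawing. The left-hand side of each reaction is an enone: C7 and O2 make up the carbonyl group, C4 joins C7 to C5, and C1 is a methyl carbon on C5 that carries H1. The right-hand side of each reaction is a dienol, with a hydroxyl group on C7 and a methylene end at C1. Between the two sides, H1-O2 forms and H1-C1 breaks. Among the remaining bonds, C1-C5 rises to a double bond and C4-C7 rises to a double bond, whereas C5-C4 drops to a single bond and C7-O2 drops to a single bond. The one group that is changed stands on C5: a pyridine ring bound through the carbon next to its nitrogen in the 2-pyridyl member, and a methyl ether oxygen in the methoxy member. On both sides of each reaction that group sits directly on C5, an atom whose bonds change, with C1 and C4 as its neighbours' neighbours; C7, O2 and H1 lie beyond those two.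

For both members the reaction energy is taken between the reactant and the product, each at its lowest located minimum, right-hand side less left-hand side; reaction energies are ranked with their signs, the more negative being the lower, and not ranked at 1.0 kcal/mol or less apart; only the medium changes; the reaction energies stay electronic and at B3LYP-D3(BJ)/def2-SVP; reactants and products keep their gas-phase structures, and the solvent model is applied to these in a single-point calculation.

The 2-pyridyl member has a reaction energy of 5.7 kcal/mol in the gas phase, the methoxy member one of 9.4 kcal/mol, so that the 2-pyridyl member lies 3.7 kcal/mol lower.

In a conductor-like polarizable continuum model of acetonitrile, 6.7 kcal/mol is computed as the reaction energy of the 2-pyridyl member, 10.9 kcal/mol as that of the methoxy member; the two differ by 4.2 kcal/mol, with the 2-pyridyl member the lower.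

Subtracting the 2-pyridyl member's reaction energy from the methoxy member's gives the energy of a formal exchange: the methoxy member's reaction forwards, the 2-pyridyl member's backwards.

On going from the gas phase to the conductor-like model of acetonitrile the reaction energy of the 2-pyridyl member shifts by +1.0 kcal/mol, the one of the methoxy member by +1.5 kcal/mol; the difference between the two changes by 0.5 kcal/mol, from +3.7 kcal/mol to +4.2 kcal/mol.

From 67 reactions of this class 75 pairs were formed and counted: a pair's difference changes by a median of 0.2 kcal/mol, against 0.8 kcal/mol for a reaction energy alone, both as sizes; in eight pairs out of ten the change is 0.5 kcal/mol or less; a lower member is named in the gas phase in 44 pairs; in the conductor-like model of acetonitrile that member stays lower in 42, gives way in none, and the call is too close in 2; this pair is part of that count.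

If a further pair from the class is to be judged, carry the difference in the gas phase over unchanged; eight times out of ten the difference in the conductor-like model of acetonitrile lies within 0.5 kcal/mol of that; in 42 of the 44 ranked pairs the lower member stays the same; single reaction energies are shifted at least twice as much, 0.8 kcal/mol against 0.2 kcal/mol in the median; agreement between the two settings is counted; the accuracy of the continuum model is a separate matter.

The rule, applied to this pair, misses by 0.5 kcal/mol, within the 0.5 kcal/mol allowed; the 2-pyridyl member stays the lower member, in the gas phase and in the conductor-like model of acetonitrile.

How often such an estimate holds was counted on some computed cases of the class; for further cases it may hold less often.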